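`COC(=O)[C:9]1=[CH:1]CC[CH:4]=[CH:5]1.[CH2:8]=[O:2]`

Reading the two drawings first. Both members add formaldehyde, `[CH2:8]=[O:2]`, across a six-membered ring diene, and the one thing that differs is the group on C9: methoxycarbonyl in `COC(=O)[C:9]1=[CH:1]CC[CH:4]=[CH:5]1`, methyl in `C[C:9]1=[CH:1]CC[CH:4]=[CH:5]1`. C1 and C4 are the diene ends. C1-O2 forms at one end and C4-C8 forms at the other, closing a new ring across the old one. C9 forms no bond of its own. It stands directly next to C1, one of the two atoms that take a new bond, and it keeps its group in the product, `COC(=O)C1=C[C@H]2CC[C@@H]1OC2` for the ester.

The forecaster reasoned that a carbonyl partner would depend on how readily the diene gives up electron density. It reasoned that a methyl group on C9 would raise the filled frontier orbital and make the approach of formaldehyde easier. It reasoned that the ester group would pull density out of the diene and would stabilise the starting diene through conjugation that would be partly lost on the way to the transition state. From these two effects one would expect the methyl member to have the lower barrier. The forecaster also guessed a size for the gap between the two.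

Energies are given in electronic energy at ωB97M-V/def2-TZVP//B3LYP-D3(BJ)/def2-SVP in the gas phase, unless something else is named, and a barrier is counted from the separated molecules. Concerning the order of the two members, the blind forecast that the methyl member would have the lower barrier does not hold: the barrier in electronic energy above the separated molecules at ωB97M-V/def2-TZVP//B3LYP-D3(BJ)/def2-SVP in the gas phase for the methyl member, 21.6 kcal/mol, is higher than that for the methoxycarbonyl member, 18.8 kcal/mol. As for the size of the gap, the blind forecast of 2.5 kcal/mol for the gap by which the methyl member would lie below the other, both barriers taken in electronic energy above the separated molecules at ωB97M-V/def2-TZVP//B3LYP-D3(BJ)/def2-SVP in the gas phase, came out 5.3 kcal/mol too large. Going from methyl to methoxycarbonyl on C9, the barrier in electronic energy above the separated molecules at ωB97M-V/def2-TZVP//B3LYP-D3(BJ)/def2-SVP in the gas phase of the methoxycarbonyl member lies 2.8 kcal/mol below that of the methyl member. For comparison, the barrier in electronic energy above the separated molecules at B3LYP-D3(BJ)/def2-SVP in the gas phase for the methyl member, 15.8 kcal/mol, is higher than that for the methoxycarbonyl member, 13.7 kcal/mol.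

Now each transition state, bond by bond. The bond orders are of Wiberg's kind, in the IAO basis and the charges are IAO charges, at B3LYP-D3(BJ)/def2-SVP. C9 is bonded to C1. The bond to ask about next is C1-O2. C1-O2 at the transition state of the methoxycarbonyl member, 2.03 Å, is shorter than that bond at the transition state of the methyl member, 2.10 Å. On that same atom C1, the charge on C1 at the transition state of the methyl member, 0.01 e, is more negative than that at the transition state of the methoxycarbonyl member, 0.04 e.

Then C4-C8, the bond at the other diene end. The methoxycarbonyl member has lengths of 2.07 Å for C4-C8 and 2.03 Å for C1-O2 at the transition state of the methoxycarbonyl member, and the methyl member has lengths of 2.04 Å for C4-C8 and 2.10 Å for C1-O2 at the transition state of the methyl member. For C4-C8 and the other atoms of the new bonds, the two members are about the same in the C4-C8 distance, the charge on C4, the charge on C8 and the charge on O2, all at the transition state. On position along the path, the transition state of the methoxycarbonyl member is central, and the transition state of the methyl member is early. At the product side, the reaction energy in electronic energy between the separate, relaxed molecules of the two sides at ωB97M-V/def2-TZVP//B3LYP-D3(BJ)/def2-SVP in the gas phase for the methyl member, -25.4 kcal/mol, and that for the methoxycarbonyl member, -25.1 kcal/mol, are about the same.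

Does the C1-O2 distance at the transition state go along with the barrier here?

In this pair the lower barrier in electronic energy above the separated molecules at ωB97M-V/def2-TZVP//B3LYP-D3(BJ)/def2-SVP in the gas phase goes with the shorter C1-O2 distance at the transition state.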